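`CCOC(=O)[C:6]([N:4](C)[CH2:9][CH:1]=[CH2:3])=[CH2:7]`

Start with what sits around the reacting atoms. Nitrogen N4 carries a methyl group and an allyl chain, and it is also bonded to C6. That carbon bears the ethyl ester group and the methylene end C7. The allyl chain runs from C9, the carbon on nitrogen, through C1 to its own methylene end, C3. The step as drawn is `CCOC(=O)[C:6]([N:4](C)[CH2:9][CH:1]=[CH2:3])=[CH2:7]>>CCOC(=O)/[C:6](=[N:4]/C)[CH2:7][CH2:3][CH:1]=[CH2:9]`. The step drawn here, read from left to right, is a Claisen-type [3,3]-sigmatropic rearrangement of an allyl vinyl or allyl aryl ether, sulfide or amine.

Reading across the arrow, C7-C3 forms and N4-C9 breaks. C6-N4 rises to a double bond and C7-C6 drops to a single bond, while C9-C1 rises to a double bond and C1-C3 drops to a single bond. The reacting atoms C7, C6, N4, C9, C1 and C3 make a ring of six atoms at the transition state, in the chair shape.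

The forecaster reasoned that the nitrogen lone pair would weaken N4-C9 and bring the barrier down. The ester group on C6 was thought to make C7 a poorer nucleophile and to take back part of that gain. The forecaster concluded that N4-C9 would change before C7-C3, with the lone pair pushing toward the break and C7 held back by the ester. The forecaster judged that the amount of bond reorganization would keep the transition state central. It expected the whole change to pass in one stage through a single saddle.

Now to the calculation. What follows is electronic energy at B3LYP-D3(BJ)/def2-SVP in the gas phase wherever nothing else is named, with each barrier counted from the minimum at the reactant end of the path. Bond orders are Wiberg bond orders in the IAO basis and charges are IAO charges.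

On the way up, the two bonds to read are C7-C3 and N4-C9. 26% into the stretch of the path in which the bonds change, the electronic energy at B3LYP-D3(BJ)/def2-SVP in the gas phase stands at 22.9 kcal/mol above the minimum at the reactant end of the path; C7-C3 is 2.32 Å long (bond order 0.19), N4-C9 is 1.64 Å long (0.83).

Where does the transition state lie? The transition state comes at 50% of the stretch of the path in which the bonds change. The blind forecast that the transition state would be central holds: the two forming and breaking bonds have made 48% of their change in bond order at the transition state, on average: by that measure (under 40% early, over 60% late) it is central; where it lies on the way, in per cent of the stretch, is another measure.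

How high is the top? The calculation puts it at a barrier of 34.8 kcal/mol in electronic energy above the minimum at the reactant end of the path at ωB97M-V/def2-TZVP//B3LYP-D3(BJ)/def2-SVP in the gas phase. The path's own figure is a barrier of 31.9 kcal/mol in electronic energy above the minimum at the reactant end of the path at B3LYP-D3(BJ)/def2-SVP in the gas phase. The blind forecast of 26.0 kcal/mol for the barrier in electronic energy above the minimum at the reactant end of the path at B3LYP-D3(BJ)/def2-SVP in the gas phase was 5.9 kcal/mol too low.

Do N4-C9 and C7-C3 change together or one after the other? At the transition state, N4-C9 and C7-C3 are about equally far along. C7-C3 reaches half of its change at 52% of the stretch of the path in which the bonds change, and N4-C9 reaches half of its change at 51% of that stretch. For the sequence of the two bonds, the blind forecast that N4-C9 would change before C7-C3 along the path stays open: the calculation does not settle it. The forecast that the path would run in one stage holds: the path runs in one stage.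

On the other side of the saddle the bonds to read are again C7-C3 and N4-C9. 98% into the stretch of the path in which the bonds change, the electronic energy at B3LYP-D3(BJ)/def2-SVP in the gas phase stands at 8.0 kcal/mol above the minimum at the reactant end of the path; C7-C3 is 1.61 Å long (bond order 0.93), N4-C9 is 2.45 Å long (0.06). At 98% of that stretch the path is not yet at its end: the energy there lies 14.1 kcal/mol above the minimum at the product end of the path. The calculation gives a reaction energy in electronic energy between the minima at the two ends of the path at B3LYP-D3(BJ)/def2-SVP in the gas phase that comes to -6.1 kcal/mol.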